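In `C[C:2]1=[CH:9][CH2:5][S:6](=O)(=O)[CH2:4][CH:10]=[C:3]1c1ccccn1`, C2 bears a methyl group and its neighbour C3 bears a pyridyl group, attached through the pyridine carbon next to the ring nitrogen. The seven-membered ring runs from the sulfonyl sulfur S6 through the methylene carbon C5 to C9, C2, C3, C10 and the methylene carbon C4, and back to S6. S6 carries two oxygens, and C9 and C10 each bear one hydrogen. The ring holds two carbon-carbon double bonds, C9-C2 and C3-C10, linked through the C2-C3 single bond. The step as drawn is `C[C:2]1=[CH:9][CH2:5][S:6](=O)(=O)[CH2:4][CH:10]=[C:3]1c1ccccn1>>C/[C:2]([CH:9]=[CH2:5])=[C:3](\c1ccccn1)[CH:10]=[CH2:4].O=[S:6]=O`. The step drawn here, read from left to right, is a cheletropic loss of sulfur dioxide from a 2,7-dihydrothiepine 1,1-dioxide to a hexa-1,3,5-triene whose middle double bond is cis along the chain. In the triene that forms, the chain runs cis through the middle double bond, so the two other groups on that bond, one of them a methyl group, stand cis to each other; whether the bond is labelled E or Z depends only on the priority ranks of its groups. Two bonds break, C5-S6 and C4-S6, and S6 leaves with its two oxygens as sulfur dioxide, `O=S=O`. C5-C9 rises to a double bond, and C10-C4 rises to a double bond. C9-C2 drops to a single bond, C3-C10 drops to a single bond, and C2-C3 rises to a double bond. The new triene `[CH2:5]=[CH:9]/[C:2](C)=[C:3](\[CH:10]=[CH2:4])c1ccccn1` is an open chain of six carbons, with C5 and C4 as its methylene ends. C2 now bears the methyl group and a vinyl group made of C9 and C5; C3 now bears the pyridyl group and a vinyl group made of C10 and C4. B3LYP-D3(BJ)/def2-SVP, gas phase, for energies, geometries and harmonic frequencies alike; in this class one molecule passes through the saddle point, and both barriers count from the reactant at its lowest located minimum. To the electronic barrier is added the change in zero-point energy, the energy that a molecule's vibrations keep even at absolute zero. This step has an electronic barrier of 23.4 kcal/mol; with zero-point energy it stands at 20.4 kcal/mol: a correction of -3.0 kcal/mol. -2.7 kcal/mol is the median correction over 109 of the class's steps, and -3.0 kcal/mol to -2.5 kcal/mol holds four in five of them; the step told here lies at the lower end of that range. For a further step of the class: its electronic barrier less 2.7 kcal/mol, margin 0.3 kcal/mol: enough in at least four of five counted steps. For this step the median correction gives 20.7 kcal/mol, the computed barrier 20.4 kcal/mol: a gap of 0.3 kcal/mol, inside the margin. This step's electronic barrier is better taken from ωB97M-V/def2-TZVP, which on the same geometries gives 40.4 kcal/mol.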